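What could the forecaster see, and what could it not? It had the structures and the list of bonds that change, and it had no number from any calculation. The step as drawn is `O=[C:9]1[CH2:6][C@:8](c2ccccc2)(c2ccccc2Cl)[O:5]1>>O=[C:9]=[O:5].Clc1ccccc1[C:8](c1ccccc1)=[CH2:6]`. As drawn, from left to right, this step is a loss of carbon dioxide from a beta-lactone ([2+2] cycloreversion to an alkene).

The reactant holds a four-membered ring. Its ring atoms are O5, C9, C6 and C8. C9 is the carbonyl carbon, C6 is a methylene carbon, and C8 carries a phenyl ring and an ortho-chlorophenyl ring. The bonds C6-C9 and C8-O5 break, C6-C8 rises to a double bond, and O5-C9 rises to a double bond. What has to be known beyond that drawing? Three things: how long the two breaking bonds are at the saddle point, how the saddle point sits on the path, and how high it lies.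

The forecaster reasoned that the carbon-oxygen bond at C8 was the weaker and more polar of the two. It expected the two aryl rings on C8 to delocalize the positive charge developing as O5 left. The forecaster concluded that C8-O5 would be stretched well past bonding at the saddle point. It expected C6-C9 to trail, stretched but still partly bonded. The forecaster thought the carbonyl would be only partway toward linearity and C6-C8 only partway toward a double bond. It reasoned that the lagging cleavage and the advanced cleavage would average out to a central transition state. The forecaster argued that the aryl groups would lower the barrier by stabilizing a zwitterion-like electronic structure, and that the release of a very stable small molecule would drive the step. It guessed a figure for the barrier from these points.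

A stretch means nothing until the starting length is known, so the lengths come next. The optimised structures have C6-C9 measuring 1.52 Å at the reactant end of the path and C6-C9 measuring 1.68 Å at the transition state. The forecast of 1.80 Å for C6-C9 came out 0.12 Å too long, which counts as a hit.

The carbon-oxygen bond gets the same test. Its two distances are C8-O5 measuring 1.48 Å at the reactant end of the path and C8-O5 measuring 2.31 Å at the transition state. For this distance, the forecast of 2.30 Å for C8-O5 came out 0.01 Å too short, which counts as a hit.

How much of each bond is gone? Answering that takes bond orders, and the charges are IAO charges and the bond orders are of Wiberg's kind, in the IAO basis, at B3LYP-D3(BJ)/def2-SVP. The two breaking bonds stand at C6-C9 with a bond order of 0.69 at the transition state and C8-O5 with a bond order of 0.13. The other two changing bonds stand at C6-C8 with a bond order of 1.15 and O5-C9 with a bond order of 1.49. C6-C9 has covered 27% of the way to its product bond order, and C8-O5 has covered 85% of the way to its product bond order. As to the sequence, along the path C6-C9 lags behind C8-O5. Is the path broken up by any intermediate? The path has a single stage. The two breaking bonds have made 56% of their change in bond order on average at the transition state, alongside a synchronicity of 0.49 at the transition state. The blind forecast that the transition state would be central holds: the saddle point is central.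

Only the energy remains, and every height needs its terms: the level is ωB97M-V/def2-TZVP//B3LYP-D3(BJ)/def2-SVP in the gas phase and the energies are given in electronic energy, unless something else is named; a barrier is counted from the minimum at the reactant end of the path. Which way does the energy go overall? The calculation gives a reaction energy of -16.1 kcal/mol in electronic energy between the minima at the two ends of the path at ωB97M-V/def2-TZVP//B3LYP-D3(BJ)/def2-SVP in the gas phase.

That leaves the climb itself, and a sceptic asks for it from more than one functional. The barrier in electronic energy above the minimum at the reactant end of the path in the gas phase, always with the saddle point and the minima on both sides as optimised at B3LYP-D3(BJ)/def2-SVP, comes to 28.5 kcal/mol at B3LYP-D3(BJ)/def2-SVP, 27.6 kcal/mol at B3LYP-D3(BJ)/6-31G(d), 31.1 kcal/mol at PBE0-D3(BJ)/def2-TZVP, 34.7 kcal/mol at ωB97X-D/def2-TZVP and 36.3 kcal/mol at ωB97M-V/def2-TZVP. The blind forecast of 27.0 kcal/mol for the barrier in electronic energy above the minimum at the reactant end of the path at ωB97M-V/def2-TZVP//B3LYP-D3(BJ)/def2-SVP in the gas phase came out 9.3 kcal/mol too low.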